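`C[C:4](=O)[O:7]/[CH:9]=[CH:3]\[C:1](c1ccccn1)=[O:8]`

Change the group on C1 from 2-pyridyl to (methoxycarbonyl)methyl: what does that do to an acetyl group moving from O7 to O8?

Start with the 2-pyridyl member, `C[C:4](=O)[O:7]/[CH:9]=[CH:3]\[C:1](c1ccccn1)=[O:8]>>C[C:4](=O)[O:8]/[C:1](c1ccccn1)=[CH:3]\[CH:9]=[O:7]`. In the starting material, O7 is bonded to the acetyl carbon C4 and to C9. C9 is double-bonded to C3, and C3 is joined to the ketone carbon C1, which carries O8. In the step, O8-C4 forms and O7-C4 breaks. Along the chain, C1-C3 rises to a double bond, C3-C9 drops to a single bond, O8-C1 drops to a single bond and C9-O7 rises to a double bond.

The partner for comparison is `COC(=O)C[C:1](=[O:8])/[CH:3]=[CH:9]\[O:7][C:4](C)=O`, with the same chain and the same acetyl group. Only the group on C1 differs. C1 keeps all its neighbours through the step, and it stands right next to O8, the atom that takes up the acetyl group.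

That leaves three things to ask. Does the barrier move? Do the two carbon-oxygen bonds at C4 look different at the transition state? Does the step end in a different place?

Unless something else is named, an energy here is an electronic energy at ωB97M-V/def2-TZVP on geometries from B3LYP-D3(BJ)/def2-SVP in the gas phase, and a barrier is counted from the reactant at its lowest located minimum. In the calculation, going from the 2-pyridyl member to the (methoxycarbonyl)methyl member raises the barrier in electronic energy above the reactant at its lowest located minimum at ωB97M-V/def2-TZVP//B3LYP-D3(BJ)/def2-SVP in the gas phase by 2.1 kcal/mol, from 17.4 kcal/mol to 19.5 kcal/mol.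

Now the transition state of each member. The group on C1 stands next to O8. The bond to look at next is O8-C4, then O7-C4 at the other end of the shift, and then the charges on those three atoms. The charges are IAO charges and the bond orders are of Wiberg's kind, in the IAO basis, at B3LYP-D3(BJ)/def2-SVP. The two members are about the same in the share of its change in bond order that O8-C4 has made, the share of its change in bond order that O7-C4 has made, the charge on O8, the charge on O7 and the charge on C4, all at the transition state. As for its place on the path, the transition state is central in both members.

Where does the step end? The reaction energy in electronic energy between the separate, relaxed molecules of the two sides at ωB97M-V/def2-TZVP//B3LYP-D3(BJ)/def2-SVP in the gas phase for the 2-pyridyl member, 3.1 kcal/mol, and that for the (methoxycarbonyl)methyl member, 3.3 kcal/mol, are about the same.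

How far does the effect on the barrier hang on the method? For the same two members, the barrier in electronic energy above the reactant at its lowest located minimum at B3LYP-D3(BJ)/def2-SVP in the gas phase for the 2-pyridyl member, 14.4 kcal/mol, is lower than that for the (methoxycarbonyl)methyl member, 17.3 kcal/mol.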